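The reactant `[H]/N=[C:7]1/C[CH:2]=[C:6](N)[NH:1]1` is a five-membered ring. Going round it, N1 bears a hydrogen and joins C7 to C6. C7 carries an exocyclic imine group and is tied on its other side to a ring methylene. C6 carries an amino group and is double-bonded to C2, which bears one hydrogen and is itself joined to that same methylene. With labels the step is `[H]/N=[C:7]1/C[CH:2]=[C:6](N)[NH:1]1>>[H]/N=[C:7]1/C[C@@H:2]1/[C:6](N)=[N:1]/[H]`.

Which bonds must change can be read from the two drawings. N1-C7 breaks and C7-C2 forms, so the ring of the product `[H]/[N:1]=[C:6](\N)[C@H:2]1C/[C:7]1=N/[H]` is three-membered, made of C7, C2 and the methylene. N1-C6 rises to a double bond and C6-C2 drops to a single bond. C6, with its amino group and N1, ends up outside the small ring as a substituent on C2. The reacting atoms N1, C7, C2 and C6 make up a ring of four atoms at the transition state.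

What would one expect from the drawings alone? The forecaster reasoned that closing a small ring and giving up the conjugation of the five-membered ring should put the product above the reactant in energy, so that the transition state would be late. The forecaster argued that the amino group on C6 and the imine group on C7 should support charge separation as N1 and C7 part, so that N1-C7 would loosen before C7-C2 closes. It reasoned that the skeleton would have to turn between the two events, so that the path should run in two stages. The forecaster thought that such a shift of carbon would lack good orbital assistance, and it expected a very high barrier.

Now the computed path, with two conventions set beforehand. For the energies, what follows is electronic energy at B3LYP-D3(BJ)/def2-SVP in the gas phase wherever nothing else is named, with each barrier counted from the minimum at the reactant end of the path. For the bonds, bond orders are Wiberg bond orders in the IAO basis and charges are IAO charges.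

Where do the atoms C7, C2 and N1 stand at the start of the stretch? 1% into the stretch of the path in which the bonds change, the electronic energy at B3LYP-D3(BJ)/def2-SVP in the gas phase stands at 10.8 kcal/mol above the minimum at the reactant end of the path; C7-C2 is 2.30 Å long (bond order 0.01), N1-C7 is 1.45 Å long (0.99).

The next place to look is near the top of the path, again at the two distances from C7. 74% into that stretch the energy stands at 66.9 kcal/mol; C7-C2 is 1.95 Å long (bond order 0.46), N1-C7 is 2.20 Å long (0.23).

Where along this stretch does the top lie? The transition state comes at 71% of the stretch of the path in which the bonds change. On its position, the blind forecast that the transition state would be late does not hold: judged by how far the bond changes have come, the transition state is central.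

Which of the two bonds at C7 moves first? The forecast that N1-C7 would change before C7-C2 along the path holds: along the path C7-C2 lags behind N1-C7.

Is there a pause between the two events? The forecast that the path would run in two stages does not hold: along the path the bonds change in one stage.

How high is the top? The path's own level yields a barrier in electronic energy above the minimum at the reactant end of the path at B3LYP-D3(BJ)/def2-SVP in the gas phase that comes to 67.2 kcal/mol. A single-point refinement on the same geometries returns a barrier in electronic energy above the minimum at the reactant end of the path at ωB97M-V/def2-TZVP//B3LYP-D3(BJ)/def2-SVP in the gas phase that comes to 68.8 kcal/mol. As to the height, the blind forecast of 52.0 kcal/mol for the barrier in electronic energy above the minimum at the reactant end of the path at B3LYP-D3(BJ)/def2-SVP in the gas phase was 15.2 kcal/mol too low.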